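`COC(=O)[C:2]1=[C:8](Oc2ccccc2)[O:4][C:3](=[O:5])[C:6]1=[O:7]`

Let us start with the ring on the board. Five atoms close it: C2, C8, O4, C3 and C6. C2 carries the methyl ester group. C8 carries the phenoxy group and is joined to the ring oxygen O4. C3 and C6 are neighbouring carbonyl carbons, with O5 on C3 and O7 on C6.

We write the step out as `COC(=O)[C:2]1=[C:8](Oc2ccccc2)[O:4][C:3](=[O:5])[C:6]1=[O:7]>>COC(=O)[C:2]([C:8](Oc1ccccc1)=[O:4])=[C:6]=[O:7].[C-:3]#[O+:5]`.

As drawn, from left to right, this step is a loss of carbon monoxide from a furan-2,3-dione to an alpha-oxoketene.

Reading the two sides, we see that O4-C3 breaks and C3-C6 breaks, so C3 leaves with O5 as carbon monoxide. On the chain that remains, C6-C2 rises to a double bond, C2-C8 drops to a single bond, and O4-C8 rises to a double bond; in the carbon monoxide, C3-O5 rises to a triple bond.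

What should this cost? The forecaster reasoned that the phenoxy group would prime C8 to become an ester carbonyl. The methyl ester group on C2 should stabilise the developing ketene. The forecaster thought that the two adjacent carbonyls would repel each other, which should make the ring less costly to break. The forecaster argued that two bonds stretching at one transition state would still set the height of the barrier. For the two ends, the forecaster expected carbon monoxide and a conjugated ketene to be stable products. It judged that the ring would lose two strong sigma bonds and gain only pi bonding, so the electronic energy should go uphill.

Before we write any energy on the board, we fix our terms: the level is ωB97M-V/def2-TZVP//B3LYP-D3(BJ)/def2-SVP in the gas phase and the energies are given in electronic energy, unless something else is named; a barrier is counted from the reactant at its lowest located minimum. The calculation places the saddle point at a barrier of 19.7 kcal/mol in electronic energy above the reactant at its lowest located minimum at ωB97M-V/def2-TZVP//B3LYP-D3(BJ)/def2-SVP in the gas phase.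

The blind forecast of 30.0 kcal/mol for the barrier in electronic energy above the reactant at its lowest located minimum at ωB97M-V/def2-TZVP//B3LYP-D3(BJ)/def2-SVP in the gas phase came out 10.3 kcal/mol too high.

Now we go through the kinds of energy. Zero-point energy is the vibrational energy that a molecule keeps even in its lowest vibrational state. With that term included, we have a barrier of 17.3 kcal/mol in electronic energy with zero-point energy above the reactant at its lowest located minimum at ωB97M-V/def2-TZVP//B3LYP-D3(BJ)/def2-SVP in the gas phase. Enthalpy is the next kind, and here we write a barrier of 17.9 kcal/mol in enthalpy above the reactant at its lowest located minimum at ωB97M-V/def2-TZVP//B3LYP-D3(BJ)/def2-SVP in the gas phase. Free energy brings us to a barrier of 16.0 kcal/mol in free energy (harmonic, 1 atm) above the reactant at its lowest located minimum at ωB97M-V/def2-TZVP//B3LYP-D3(BJ)/def2-SVP in the gas phase. Going from electronic energy to free energy (harmonic, 1 atm) at B3LYP-D3(BJ)/def2-SVP in the gas phase lowers the barrier, counted from the reactant at its lowest located minimum, by 3.7 kcal/mol. The treatment of the low modes comes next, and it gives a barrier of 16.4 kcal/mol in free energy (low modes after Grimme, 1 atm) above the reactant at its lowest located minimum at ωB97M-V/def2-TZVP//B3LYP-D3(BJ)/def2-SVP in the gas phase. The standard state is the remaining term, and for it we have a barrier of 16.4 kcal/mol in free energy (low modes after Grimme, 1 M) above the reactant at its lowest located minimum at ωB97M-V/def2-TZVP//B3LYP-D3(BJ)/def2-SVP in the gas phase.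

That leaves the place where the step leads. The path ends with a reaction energy of 6.0 kcal/mol in electronic energy between the minima at the two ends of the path at B3LYP-D3(BJ)/def2-SVP in the gas phase. The same two ends also carry a reaction energy of 0.9 kcal/mol in electronic energy between the minima at the two ends of the path at ωB97M-V/def2-TZVP//B3LYP-D3(BJ)/def2-SVP in the gas phase. We also have a reaction energy of 2.5 kcal/mol in electronic energy between the separate, relaxed molecules of the two sides at ωB97M-V/def2-TZVP//B3LYP-D3(BJ)/def2-SVP in the gas phase.

The blind forecast of 8.0 kcal/mol for the reaction energy in electronic energy between the separate, relaxed molecules of the two sides at ωB97M-V/def2-TZVP//B3LYP-D3(BJ)/def2-SVP in the gas phase came out 5.5 kcal/mol too high.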